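`O=c1o[cH:1][cH:2][c:3](-c2ccccc2)[cH:4]1.C[C:5]#[CH:9]>>C[C:5]1=[CH:9][C@H:1]2OC(=O)[C@@H:4]1[C:3](c1ccccc1)=[CH:2]2`

`O=c1o[cH:1][cH:2][c:3](-c2ccccc2)[cH:4]1.[CH:5]#[CH:9]>>O=C1O[C@@H:1]2[CH:2]=[C:3](c3ccccc3)[C@H:4]1[CH:5]=[CH:9]2`

Taken from left to right as drawn, each of the two reactions is a Diels-Alder reaction of a 2-pyrone with an alkyne.

One change separates the two drawings: C5 of the alkyne carries a methyl group in the methyl member and a hydrogen atom in the hydrogen member. On the left-hand side of each reaction stand two separate molecules: the pyrone with a phenyl group on C3, and the alkyne, which is propyne in the methyl member and acetylene in the hydrogen member. The pyrone ring holds six atoms: the carbonyl carbon, the ring oxygen, then C1, C2, C3 and C4. On the right-hand side stands one bicyclic molecule. It has two new bonds, C4-C5 and C1-C9. These close a six-membered carbon ring through C1, C2, C3, C4, C5 and C9, with C1 and C4 as bridgehead atoms, linked also through the ring oxygen and the carbonyl carbon. None of the drawn bonds is gone altogether. Drawn with localised bonds, the pyrone has double bonds at C2-C1 and C4-C3, and each drops to a single bond. C3-C2 rises to a double bond. C5-C9 is triple on the left-hand side and double on the right-hand side. The changed group therefore stands directly on an atom whose bonds change. On the left-hand side its neighbour in the reacting set is C9; on the right-hand side C5 is bonded to both C9 and C4.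

Only the level changes; the reaction energies stay electronic and in the gas phase; at neither level is a structure relaxed again: reactants and products stand as optimised at B3LYP-D3(BJ)/def2-SVP; two reaction energies within 1.0 kcal/mol of each other are too close to call; otherwise the more negative one is named as the lower; either member's reaction energy is a difference between the separate, relaxed molecules of the two sides: right-hand side less left-hand side.

At B3LYP-D3(BJ)/def2-SVP, -37.5 kcal/mol is computed as the reaction energy of the methyl member, -39.1 kcal/mol as that of the hydrogen member; the hydrogen member's reaction energy is the lower of the two, by 1.6 kcal/mol.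

The methyl member's reaction energy at ωB97M-V/def2-TZVP amounts to -39.0 kcal/mol, the hydrogen member's to -40.1 kcal/mol: the hydrogen member is lower in reaction energy by 1.1 kcal/mol.

Subtracting the methyl member's reaction energy from the hydrogen member's gives the energy of a formal exchange: the hydrogen member's reaction forwards, the methyl member's backwards.

From B3LYP-D3(BJ)/def2-SVP to ωB97M-V/def2-TZVP, -1.5 kcal/mol is the shift of the methyl member's reaction energy and -1.0 kcal/mol that of the hydrogen member's; the difference reads -1.6 kcal/mol at B3LYP-D3(BJ)/def2-SVP and -1.1 kcal/mol at ωB97M-V/def2-TZVP and so changes by 0.5 kcal/mol.

In this class, where 550 pairs of 320 reactions are counted, a pair's difference changes by a median of 0.4 kcal/mol, against 2.0 kcal/mol for a reaction energy alone, both as sizes; in eight pairs out of ten the change is 0.9 kcal/mol or less; a lower member can be named at B3LYP-D3(BJ)/def2-SVP in 430 pairs: at ωB97M-V/def2-TZVP the same member is lower in 405, the other in none, and the call is too close in 25; this pair was itself counted for the class.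

Given a further pair from this class, no correction is applied: the difference at B3LYP-D3(BJ)/def2-SVP is taken over at ωB97M-V/def2-TZVP, and eight times out of ten that misses by 0.9 kcal/mol or less; the lower member stays the lower in 405 of 430 pairs that can be ranked; single reaction energies are shifted at least twice as much, 2.0 kcal/mol against 0.4 kcal/mol in the median; whether either level is right in itself, these counts do not say.

Carried over unchanged, this pair's difference would be off by 0.5 kcal/mol, within the 0.9 kcal/mol allowed; and the hydrogen member keeps the lower reaction energy from B3LYP-D3(BJ)/def2-SVP to ωB97M-V/def2-TZVP.

How often such an estimate holds was counted on some computed cases of the class; for further cases it may hold less often.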